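What the forecaster could see in this case was the drawn reaction, the list of bonds that change, the level and the medium; what it could not see was any number of the calculation. The reaction as drawn is `C=NC(O)[N:8]=[CH2:6].C[OH:3]>>C=NC(O)[N:8]([O:3]C)[CH3:6]`, and partner A is `C[OH:3]`, which bears H3 and O3, and partner B is `C=NC(O)[N:8]=[CH2:6]`, which bears C6 and N8. Read off the drawing, O3 ends up on N8 and H3 ends up on C6. The N8-O3 and C6-H3 bonds form, the O3-H3 bond breaks, and C6-N8 drops to a single bond. The reacting atoms form a ring of four atoms at the transition state.

From these structures the forecaster reasoned that an imine should take a nucleophile at carbon and a proton at nitrogen. It argued that this step would force oxygen onto nitrogen against that polarization, and it thought that H3 would have to reach a carbon of no special basicity. The forecaster reasoned that a hydrogen bridging two atoms in so small a ring should suffer poor orbital overlap, and it expected the reversed regiochemistry to add to the barrier. The forecaster judged that the new N8-O3 bond would be weak and that the driving force would be small or absent. It concluded that the heavy-atom bond should be nearly made before the hydrogen finished its move. It expected a late, product-like transition state, with C6-H3 already fairly short and N8-O3 well contracted from a van der Waals contact. It guessed a figure for the barrier and for each of these two distances.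

Turning to the energies, what follows is electronic energy at ωB97M-V/def2-TZVP on geometries from B3LYP-D3(BJ)/def2-SVP in the gas phase wherever nothing else is named, with each barrier counted from the complex of the two partners. The step carries a reaction energy of 24.0 kcal/mol in electronic energy between the minima at the two ends of the path at ωB97M-V/def2-TZVP//B3LYP-D3(BJ)/def2-SVP in the gas phase. How high is the saddle point? With the saddle point and the minima on both sides kept as optimised at B3LYP-D3(BJ)/def2-SVP, the barrier in electronic energy above the complex of the two partners in the gas phase comes to 80.6 kcal/mol at B3LYP-D3(BJ)/def2-SVP, 89.1 kcal/mol at M06-2X/def2-TZVP and 85.6 kcal/mol at ωB97M-V/def2-TZVP. The blind forecast of 52.0 kcal/mol for the barrier in electronic energy above the complex of the two partners at ωB97M-V/def2-TZVP//B3LYP-D3(BJ)/def2-SVP in the gas phase lies 33.6 kcal/mol under the calculated value.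

What does the climb cost each partner? In the calculation, the electronic distortion energy of partner B at B3LYP-D3(BJ)/def2-SVP in the gas phase, 14.8 kcal/mol, is smaller than that of partner A, 87.6 kcal/mol. Against these costs stands an electronic interaction energy of -39.0 kcal/mol between the two distorted partners at the transition state at B3LYP-D3(BJ)/def2-SVP in the gas phase. On the frontier orbitals of the two molecules, the gap from the HOMO of partner A to the LUMO of partner B at B3LYP-D3(BJ)/def2-SVP, 6.5 eV, is smaller than the gap from the HOMO of partner B to the LUMO of partner A at B3LYP-D3(BJ)/def2-SVP, 8.5 eV.

The geometry of the saddle point comes next. The bond that breaks starts from an O3-H3 distance of 0.98 Å at the reactant end of the path and stands with an O3-H3 distance of 1.50 Å at the transition state. For the new bond to carbon, the optimised structures have a C6-H3 distance of 1.10 Å at the product end of the path, and the saddle point has a C6-H3 distance of 1.22 Å at the transition state. The forecast of 1.45 Å for C6-H3 is 0.23 Å longer than the calculated value. The new nitrogen-oxygen bond comes in with an N8-O3 distance of 1.43 Å at the product end of the path, against an N8-O3 distance of 2.09 Å at the transition state. On this contact, the forecast of 1.90 Å for N8-O3 is 0.19 Å shorter than the calculated value.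

How far have the bonds come? Here by bond order is meant the Wiberg bond order in the IAO basis, by charge the IAO charge, at B3LYP-D3(BJ)/def2-SVP. At the saddle point the computed structure has C6-H3 with a bond order of 0.60 at the transition state, N8-O3 with a bond order of 0.49 and O3-H3 with a bond order of 0.27. Alongside these stands C6-N8 with a bond order of 1.30. Measured against the two ends of the path, C6-H3 has made 63% of its change in bond order, N8-O3 has made 49% of its change in bond order and O3-H3 has made 64% of its change in bond order. The forecast that the heavy-atom bond would be nearly made before the hydrogen finished its move does not hold: N8-O3 lags behind both bonds to H3. O3-H3 and C6-H3 are about equally far along at the transition state. On average the three forming and breaking bonds stand at 59% of their change in bond order at the transition state. Along the path the bonds change in one stage. The blind forecast that the transition state would be late does not hold: the saddle point is central.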